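Student: This molecule carries a three-membered ring on one nitrogen of a urea, so what happens to its bonds in this step, and what barrier belongs to it?

Tutor: Let us take it slowly and read the drawing together: `N[C:6](=[O:2])[N:8]1C[CH2:1]1>>N[C:6]1=[N:8]C[CH2:1][O:2]1`. The reactant is a urea in which one nitrogen belongs to an aziridine ring. C6 is the carbonyl carbon, and it bears O2, an amino group and N8. N8 is the ring nitrogen of the aziridine and carries no hydrogen. C1 is a methylene carbon of that ring, bound to N8 and to the second, unlabelled ring methylene.

Sorted by what happens to the bonds, this step stands with steps that start from one molecule, from two public data sets, recomputed at one level, in which likewise a carbon-oxygen bond forms, a carbon-nitrogen bond breaks, a carbon-nitrogen single bond becomes a double bond and a carbon-oxygen double bond becomes a single bond. Of a structure only the changing bonds, and which of them have an atom in common, decide on membership; 10 non-hydrogen atoms is the largest member's size.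

Now to the step itself. The O2-C1 bond forms, joining the carbonyl oxygen to the methylene carbon. The N8-C1 bond breaks, and that opens the three-membered ring. C6-N8 rises to a double bond, while C6-O2 drops to a single bond. At the saddle point the reacting atoms C1, O2, C6 and N8 form a ring of four atoms.

The product is an oxazoline. What is new in it is a five-membered ring, in which O2 bridges C1 and C6, and N8 now bears a double bond to C6.

In this class one molecule passes through the saddle point; its barriers here are measured from the minimum at the reactant end of the path, at B3LYP-D3(BJ)/def2-SVP, on that level's own geometries and harmonic frequencies, the gas ideal at 1 atm, 298.15 K. From electronic to Gibbs free energy a barrier adds three changes: zero-point energy, thermal enthalpy, and entropy times minus the temperature. -2.0 kcal/mol: that is the correction of this step, whose barrier is 48.9 kcal/mol in electronic energy and 46.9 kcal/mol in free energy. The entropy term alone comes to -0.1 kcal/mol: a single molecule keeps its translation and nearly all its rotation on the way to the saddle point. -2.3 kcal/mol is the median correction over 111 of the class's steps, and -3.1 kcal/mol to -1.1 kcal/mol holds four in five of them; the step told here lies inside that range. An estimate for a further step of the class: its electronic barrier with 2.3 kcal/mol taken off, give or take 1.2 kcal/mol; at least four counted steps in five bear that out. For this step the median correction gives 46.6 kcal/mol, the computed barrier 46.9 kcal/mol: a gap of 0.3 kcal/mol, inside the margin.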